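The bonds to be made and broken, atom by atom, come from this drawing: `CC(=O)[C:8]#[N+:2][S-:6].C1C[C:4](=[O:5])CCO1>>CC(=O)[C:8]1=[N:2][S:6][O:5][C:4]12CCOCC2`. The step drawn here, read from left to right, is a 1,3-dipolar cycloaddition of a nitrile sulfide to a carbonyl group. This way round is one of two ways in which these two partners could add; calculation alone does not settle which way such partners take in an experiment.

Two bonds have to be made: C8-C4 forms, joining carbon to carbon, and S6-O5 forms, joining sulfur to oxygen. No pair of bonded atoms comes apart. C8-N2 drops from a triple to a double bond, and C4-O5 drops to a single bond, so N2 stays on C8 and O5 stays on C4.

The left-hand molecule is a short open chain. C8 carries an acetyl group and is triple-bonded to N2, which bears a formal plus charge. S6 stands at the other end of the chain and bears a formal minus charge. N2 and S6 carry no other group.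

The right-hand molecule is a ketone: a six-membered ring with one ether oxygen in it. C4 is its carbonyl carbon and O5 its carbonyl oxygen, and C4 carries no hydrogen.

The product is one neutral molecule, a spiro compound. A new five-membered ring shares a single carbon with the old six-membered ring. That shared carbon is C4. The formal charges on N2 and S6 are gone.

Both reaction energies are taken between the separate, relaxed molecules of the two sides, the reactant side's energy being taken off the product side's; throughout this class two molecules become one; a single level serves throughout, B3LYP-D3(BJ)/def2-SVP in the gas phase, for geometries and harmonic frequencies too; each species counts as an ideal gas at 1 atm, 298.15 K. The electronic reaction energy of this step, -20.4 kcal/mol, becomes -2.5 kcal/mol in free energy: the correction amounts to +17.9 kcal/mol. +15.8 kcal/mol is the entropy term by itself: two freely moving molecules have become one, which trades translation and rotation for vibration; beside the entropy term stands +2.1 kcal/mol of zero-point energy and thermal enthalpy. Leaving the class aside and counting all 22,021 computed steps in which two molecules become one, none larger than 28 non-hydrogen atoms, the corrections have their median at +18.1 kcal/mol; +16.1 kcal/mol to +19.7 kcal/mol holds four in five; without a class to go by, the estimate is the electronic reaction energy plus 18.1 kcal/mol, give or take 2.0 kcal/mol. That count is mostly of cycloadditions, though, and a whole class of any kind can lie outside its margin, often at about 15 kcal/mol. Within the class, over 63 counted steps, the correction has its median at +17.1 kcal/mol; +15.7 kcal/mol to +18.1 kcal/mol holds four of five; the step told here stands inside that range. With the class known, add 17.1 kcal/mol to a further step's electronic reaction energy to get the one in free energy, with a margin of 1.4 kcal/mol, that range's farthest reach from its median; a margin here is on the correction alone, not on the reaction energy's own accuracy. The coarser rule, worked on this step, gives -2.3 kcal/mol where the calculation has -2.5 kcal/mol: 0.2 kcal/mol apart, inside the coarser rule's margin of 2.0 kcal/mol. Worked with the class's median, -20.4 kcal/mol plus 17.1 kcal/mol comes to -3.3 kcal/mol, 0.8 kcal/mol from the computed -2.5 kcal/mol, inside the class's margin of 1.4 kcal/mol; here the coarser rule comes nearer. For steps of this kind the more reliable ωB97M-V/def2-TZVP puts the electronic reaction energy about 10 kcal/mol lower than B3LYP-D3(BJ)/def2-SVP does, which would make it about -30 kcal/mol for this step.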